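In `CC[c:6]1o[cH:8][cH:5][cH:2]1.C[N:3]=[O:4]>>CC[C@@:6]12O[C@@H:8]([CH:5]=[CH:2]1)[N:3](C)[O:4]2` the bonds to be made are C8-N3 and C6-O4, and the drawing marks none as broken outright. The step drawn here, read from left to right, is a hetero-Diels-Alder reaction of a diene with a heterodienophile. The diene is the furan ring of `CC[c:6]1[cH:2][cH:5][cH:8]o1`: C6 and C8 are its two ends, each joined to the ring oxygen, with C2 and C5 between them. The heterodienophile is nitrosomethane, `C[N:3]=[O:4]`, which has a methyl group on N3 and a double bond from N3 to O4. O4 goes to C6, the ring end that carries the ethyl group, and N3 goes to C8, the ring end that carries a hydrogen. In the ring, C5-C2 rises to a double bond, while C8-C5 and C2-C6 each drop to a single bond. N3-O4 drops to a single bond as well. The product, `CC[C@:6]12[CH:2]=[CH:5][C@H:8](O1)[N:3](C)[O:4]2`, is a bridged bicycle with C6 and C8 as its bridgeheads, and three bridges join them: the furan oxygen, C2 and C5, and O4 and N3. C6 bears no hydrogen, C8 bears one, and N3 has three single bonds. The two barriers are taken from the separated molecules; one level serves throughout, B3LYP-D3(BJ)/def2-SVP in the gas phase, for geometries and harmonic frequencies too; in this class two molecules meet at the saddle point. The energy that vibrations keep at absolute zero, the zero-point energy, differs between starting point and saddle point: that difference is added to the electronic barrier. +1.9 kcal/mol: that is the correction of this step, whose barrier is 14.7 kcal/mol in electronic energy and 16.6 kcal/mol with zero-point energy. 630 steps counted for the class: a median correction of +2.0 kcal/mol, four in five between +1.4 kcal/mol and +2.5 kcal/mol; this step's correction lies inside that range. For a further step of the class: its electronic barrier plus 2.0 kcal/mol, margin 0.6 kcal/mol: enough in at least four of five counted steps. 14.7 kcal/mol plus 2.0 kcal/mol makes 16.7 kcal/mol; computed: 16.6 kcal/mol; the gap, 0.1 kcal/mol, lies inside the margin. The path computed for this step runs through the exo saddle point, though the endo one is lower in energy.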